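Which way round do these two molecules join, and how high is the barrier each way?

Let us begin with what the two ways have in common. Both start from the same pair of molecules, the azide `COC[N:2]=[N+:3]=[N-:8]` and the alkene `CC(C)/[CH:1]=[CH:6]/C`. Read the labels slowly. In the azide, N2 carries the methoxymethyl group, N3 is the middle nitrogen and N8 is the free end of the chain. In the alkene, C1 carries the isopropyl group, C6 carries the methyl group, and C1-C6 is the double bond. Both ways end in a five-membered ring made of N2, N3, N8, C1 and C6. Two new bonds form in each, one from N2 to an alkene carbon and one from N8 to the other alkene carbon. C1-C6 drops to a single bond, and N2-N3 drops to a single bond as well.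

The fork lies in which carbon meets which nitrogen. Path 2 is drawn as `COC[N:2]=[N+:3]=[N-:8].CC(C)/[CH:1]=[CH:6]/C>>COC[N:2]1[N:3]=[N:8][C@H:6](C)[C@H:1]1C(C)C`, where N2-C1 forms and N8-C6 forms. Its product, `COCN1N=N[C@H](C)[C@H]1C(C)C`, has the carbon with the isopropyl group joined to the nitrogen that bears the methoxymethyl group. Path 1 is drawn as `COC[N:2]=[N+:3]=[N-:8].CC(C)/[CH:1]=[CH:6]/C>>COC[N:2]1[N:3]=[N:8][C@H:1](C(C)C)[C@H:6]1C`, where N2-C6 forms and N8-C1 forms. Its product, `COCN1N=N[C@H](C(C)C)[C@H]1C`, has the carbon with the methyl group in that place.

Three questions are open. How long are the two new bonds at each transition state? How high is each barrier? And what, if anything, sets the two transition states apart?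

At the transition state of either path, the reacting atoms form a ring of five atoms. Start with path 2 and hold its two new bonds side by side: N2-C1 at the transition state of path 2, 2.24 Å, is longer than N8-C6, 2.12 Å. Now turn to path 1, with each nitrogen on the other carbon. N2-C6 at the transition state of path 1, 2.18 Å, and N8-C1, 2.16 Å, are about the same.

Where do these saddle points stand on the way from the separate molecules to the ring? For this and for what comes after it, charges are IAO charges and bond orders are Wiberg bond orders in the IAO basis, at B3LYP-D3(BJ)/def2-SVP. The transition state is early in both paths.

Now for the heights of the two passes. The setting, unless another is named: electronic energy, ωB97M-V/def2-TZVP//B3LYP-D3(BJ)/def2-SVP, the gas phase, with a barrier measured from the separated molecules. Set side by side, the barrier in electronic energy above the separated molecules at ωB97M-V/def2-TZVP//B3LYP-D3(BJ)/def2-SVP in the gas phase on path 2, 20.8 kcal/mol, and that on path 1, 21.1 kcal/mol, are about the same. How wide is the gap between them? The barrier in electronic energy above the separated molecules at ωB97M-V/def2-TZVP//B3LYP-D3(BJ)/def2-SVP in the gas phase of path 1 and that of path 2 lie 0.3 kcal/mol apart, which counts as about the same. As for a verdict on the two paths, path 2 and path 1 lie too close to name a winner.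

Next, the transition states themselves, beginning with the nitrogen ends of the azide. The two paths are about the same in the charge on N2 and the charge on N8, all at the transition state. The alkene carbons come next, and here each path has its own partners. The carbons of the former double bond carry -0.08 e on C1 at the transition state of path 2 and -0.13 e on C6. The same two carbons carry -0.14 e on C1 at the transition state of path 1 and -0.08 e on C6.

Beyond the saddle points lie the two rings. The reaction energy in electronic energy between the separate, relaxed molecules of the two sides at ωB97M-V/def2-TZVP//B3LYP-D3(BJ)/def2-SVP in the gas phase on path 1, -34.8 kcal/mol, is lower than that on path 2, -33.3 kcal/mol. Last comes the pair of barriers from the method that produced the geometries: the barrier in electronic energy above the separated molecules at B3LYP-D3(BJ)/def2-SVP in the gas phase on path 1, 14.5 kcal/mol, is higher than that on path 2, 13.4 kcal/mol.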